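`C[C:8](C#N)=[CH2:4].FC(F)(F)[C:10](=[O:6])[O:3][OH:5]>>C[C@@:8]1(C#N)[CH2:4][O:5]1.FC(F)(F)[C:10]([OH:6])=[O:3]`

`C[C:8](C#N)=[CH2:4].C[C:10](=[O:6])[O:3][OH:5]>>C[C@@:8]1(C#N)[CH2:4][O:5]1.C[C:10]([OH:6])=[O:3]`

The two reactions drawn here belong to one class: read from left to right, each is an epoxidation of an alkene by a peracid (the Prilezhaev reaction).

Single change between the two: the group on C10 of the peracid, trifluoromethyl in the trifluoromethyl member, methyl in the methyl member. Everything else is drawn alike. The alkene is the same molecule in each: C8 carries a methyl group and a cyano group and is double-bonded to the methylene end C4. That methyl on C8 is a separate group and stays in place in both. In the peracid, C10 holds the carbonyl oxygen O6 and the oxygen O3, which is bonded to O5, and O5 carries H5. O5 passes to the alkene: C4-O5 and C8-O5 form, and O5-O3 breaks. H5 crosses to the other oxygen: O5-H5 breaks and H5-O6 forms. C4-C8 drops to a single bond, C10-O6 drops to a single bond, and O3-C10 rises to a double bond. The changed group sits on C10, which keeps its three neighbours and neither gains nor loses a bond; C10 is next to O3 and O6, which do. Products: the epoxide, a three-membered ring of C4, C8 and O5, plus the carboxylic acid, trifluoroacetic acid in the trifluoromethyl member and acetic acid in the methyl member, with O3 now the carbonyl oxygen and O6 the hydroxyl oxygen.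

One set of geometries, from B3LYP-D3(BJ)/def2-SVP, serves both kinds of energy, and the harmonic frequencies come from there too; no lower barrier is named where the two lie within 1.0 kcal/mol; all barriers here come from one level, B3LYP-D3(BJ)/def2-SVP, in the gas phase; either member's barrier starts from the separated molecules; for the free energies every molecule counts as an ideal gas at 1 atm and 298.15 K; two freely moving molecules have become one body at the saddle point, which trades translation and rotation for vibration, and the free energy counts this trade where the electronic energy does not. The trifluoromethyl member's barrier stands at 11.4 kcal/mol and the methyl member's at 16.0 kcal/mol in electronic energy: the trifluoromethyl member has the lower barrier, by 4.6 kcal/mol. The barriers in free energy are 21.9 kcal/mol for the trifluoromethyl member and 26.6 kcal/mol for the methyl member, a gap of 4.7 kcal/mol with the trifluoromethyl member as the lower. Going from electronic energy to free energy, the barrier of the trifluoromethyl member moves by +10.5 kcal/mol, that of the methyl member by +10.6 kcal/mol; the gap between the two, counted as the methyl member's barrier less the trifluoromethyl member's, changes from +4.6 kcal/mol to +4.7 kcal/mol, by 0.1 kcal/mol. For the 551 pairs counted in this class, which 404 reactions make up, the same change of the kind of energy moves a barrier by 10.9 kcal/mol in the median and a pair's gap by 0.3 kcal/mol, sizes without sign; eight of ten gaps move by 0.8 kcal/mol or less; 390 of the pairs have a gap that is called in electronic energy: in free energy the order is kept in 361 of these, turned round in none and too close to call in 29; this pair is one of those counted. Should a further pair of this class come up, carry the gap over from electronic energy to free energy unchanged and allow 0.8 kcal/mol, which covers eight cases of ten; a single barrier is another matter: its median move, 10.9 kcal/mol, is at least twice the gap's, 0.3 kcal/mol; these numbers leave aside how near the harmonic treatment comes to the truth. Here the gap moves by 0.1 kcal/mol, which is within the allowance of 0.8 kcal/mol; the pair's order holds: the trifluoromethyl member has the lower barrier in electronic energy and in free energy.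

How often such an estimate holds was counted on some computed cases of the class; for further cases it may hold less often.

Outside that comparison, on the same geometries, the more reliable ωB97M-V/def2-TZVP gives electronic barriers of 23.7 kcal/mol for the trifluoromethyl member and 29.6 kcal/mol for the methyl member.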